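Which bonds form and which break on our board today? The first reaction is `CO[C:6]1([NH2:9])C[C:4]1(C)C.[NH:11]=[CH2:15]>>[H]/[N:9]=[C:6](\C[C:4](C)(C)[NH:11][CH3:15])OC`. Two bonds form, C15-H9 and C4-N11, and two break, N9-H9 and C4-C6. Now we look at what carries those labels. On the left stands a cyclopropane. Its three ring atoms are C6, C4 and an unlabelled methylene carbon. C6 bears a methoxy group and an amino group whose nitrogen is N9, and C4 bears two methyl groups. H9 sits on N9. Beside the cyclopropane stands the parent imine, with carbon C15 doubly bonded to nitrogen N11, and each of those two atoms carries hydrogen. On the cyclopropane side the hydrogens sit on the methoxy group, on N9, on the ring methylene and on the methyl groups at C4.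

Let us walk through the changes. C4-C6 breaks, and the three-membered ring opens into a chain. The new bond C4-N11 hangs the imine nitrogen on the carbon with the two methyl groups. C15-H9 forms, and C15 ends up as a methyl group on N11. N9-H9 breaks, and N9 keeps its other hydrogen. C6-N9 rises to a double bond. C15-N11 drops to a single bond. On the right we now read an open chain. One end is C6, which still holds its methoxy group and now has a double bond to N9. The unlabelled methylene links C6 to C4, and C4 carries its two methyl groups and an amine nitrogen, N11, which has kept its hydrogen. Around the drawing we can trace a closed path through the reacting atoms: H9, N9, C6, C4, N11, C15 and back to H9. At the saddle point these reacting atoms form a ring of six atoms.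

The second reaction is `[O:2]=[C:10]=[CH2:3].C=[C:5](C#N)[NH:7]C>>C=[C:5](C#N)[CH2:3][C:10](=[O:2])[NH:7]C`. Two bonds form, C3-C5 and N7-C10, and one breaks, N7-C5. The ketene on the left has its methylene carbon C3 joined to C10, and C10 joined to O2. Next to it stands an alkene. Its carbon C5 bears a cyano group, a methylene end and a methylamino group whose nitrogen is N7. C3-C10 drops to a single bond. N7 leaves C5 for C10, taking its methyl group and its hydrogen along. C5 keeps the cyano group and the methylene end, and it takes C3 in place of N7. On the right we read an amide: C10 holds O2 and N7, and the methylene C3 links C10 to C5. The hydrogens sit on C3, on the methylene end of the alkene, on N7 and on the methyl group of N7, and each stays on its own atom from left to right. Of the five named atoms, four form a ring at the saddle point, and outside it lies C10-O2, a bond that is drawn double on both sides and changes only in its computed order.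

Now the two drawings side by side. Both reactions make a new carbon-nitrogen bond, and both drawings are free of formal charges. The heavy-atom bond that goes is a carbon-carbon ring bond in the first reaction and a carbon-nitrogen bond in an open chain in the second reaction. The first reaction ends with a carbon-nitrogen double bond beside a methoxy group, and the second reaction ends with an amide and keeps its alkene and cyano group. We write one line under both drawings: in the first reaction a hydrogen is among the atoms whose bonds form or break, in the second reaction none is; both start from two molecules and end as one; the two are paired because their electronic barriers lie within 5.0 kcal/mol, their heavy atoms within three, they share no molecule and are not of one class.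

The level is ωB97M-V/def2-TZVP on geometries from B3LYP-D3(BJ)/def2-SVP in the gas phase throughout; each barrier is counted from the separated molecules. Temperature 298.15 K; zero-point and thermal terms from a frequency calculation at B3LYP-D3(BJ)/def2-SVP.

The barrier of the first reaction, kind by kind, in kcal/mol: 57.2 (electronic energy), 56.1 (with zero-point energy), 55.1 (enthalpy), 68.0 (free energy, harmonic, 1 atm), 66.3 (free energy, low modes after Grimme, 1 M).

The second reaction's barrier in kcal/mol: electronic energy 52.8; with zero-point energy 54.5; enthalpy 53.4; free energy (harmonic, 1 atm) 66.4; free energy (low modes after Grimme, 1 M) 64.7.

From 1 atm to 1 M both free-energy barriers fall by 1.9 kcal/mol at 298.15 K (RT ln 24.46): in each reaction two molecules become one saddle point. The low modes' treatment after Grimme moves the first reaction's barrier by +0.2 and the second's by +0.2 kcal/mol in the last step, apart from the standard state.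

The first reaction's barrier is the higher in both: by 4.4 kcal/mol in electronic energy and by 1.6 kcal/mol in free energy (low modes after Grimme, 1 M), a gap narrower by 2.8 kcal/mol. Zero-point energy gives -2.8, the step to enthalpy +0.1, the step to free energy -0.1 and the last step 0.0 kcal/mol to the first reaction's barrier less the second's; a plus raises the first reaction's barrier against the second's. Of the four steps zero-point energy moves the gap most; among pairs of this kind (a hydrogen at the changing bonds in one reaction alone; both from two molecules to one) chosen as this one is, computed alike, in which one step leads at all, it is that step in 57 of every 100. Adding zero-point energy moves the first reaction's barrier by -1.1 and the second reaction's by +1.7 kcal/mol: the first reaction's step is the lower.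

Back on the cyclopropane, N9-H9 is the bond that breaks on the amino group at C6, and its hydrogen H9 lands on the imine carbon C15. Counted off the drawings, the first reaction has sixteen bonds to hydrogen at its start and the second eight. Above 2,500 cm-1 the first reaction has sixteen modes in the two separate molecules and fifteen at the saddle point, the second eight and eight; in both the first count equals the number of bonds to hydrogen atoms; in the first reaction one bond to hydrogen breaks, N9-H9, and one such mode is missing at the saddle point; in the second reaction none breaks and none is missing. The modes above 2,500 cm-1 move the first reaction's barrier by -5.2 and the second's by -0.2 kcal/mol: the first reaction's part is the lower; all other modes together move the first's by +4.1 and the second's by +1.9 kcal/mol. The zero-point step is the lower where a hydrogen is among the atoms whose bonds form or break, as in 67 of 100 pairs of this kind; here every pair of the kind is counted, whichever step leads, and only the two zero-point steps are compared. The modes above 2,500 cm-1 are the stretches of the bonds to hydrogen; in the first reaction the hydrogen whose bond breaks has no such stretch at the saddle point, and that stretch's zero-point energy comes off the barrier; all other modes together close again 2.2 kcal/mol of the gap of 5.0 kcal/mol that the modes above 2,500 cm-1 put between the two zero-point steps.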